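A: Start with the groups around the reacting atoms: `CO[C:1](=O)[C@@:4]1(C)[CH:2]=[CH:9][CH:5]=[C:8]1OC(F)(F)F>>CO[C:1](=O)[C@@H:2]1[C:4](C)=[C:8](OC(F)(F)F)[CH:5]=[CH:9]1`. The ring has five carbons. On the left, C4 bears a methyl group and the ester group, whose carbonyl carbon is C1, and C4 has no hydrogen. Its ring neighbours are C2, which bears a hydrogen, and C8, which bears the trifluoromethoxy group.

B: And on the right?

A: The ester group stands on C2, which keeps its hydrogen, and the methyl group stays on C4. C1-C2 forms and C1-C4 breaks. C4-C8 rises to a double bond, and so does C9-C5. C2-C9 drops to a single bond, and so does C5-C8.

The step drawn here, read from left to right, is a [1,5]-sigmatropic shift of an acyl group around a cyclopentadiene ring.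

B: One saddle point separates those two ends. How high does it stand, and which number carries the name barrier? Where does the product lie against the reactant?

A: Here the level is ωB97M-V/def2-TZVP//B3LYP-D3(BJ)/def2-SVP in the gas phase, energies are told in electronic energy and a barrier is measured from the reactant at its lowest located minimum, save where something else is named. On that footing the step has a barrier of 30.4 kcal/mol at ωB97M-V/def2-TZVP//B3LYP-D3(BJ)/def2-SVP in the gas phase, in electronic energy, above the reactant at its lowest located minimum.

B: That number is bare electronic energy. What happens with zero-point energy?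

A: The saddle point then has a barrier of 29.0 kcal/mol at ωB97M-V/def2-TZVP//B3LYP-D3(BJ)/def2-SVP in the gas phase, in electronic energy with zero-point energy, above the reactant at its lowest located minimum. On the geometry's side, going from electronic energy to electronic energy with zero-point energy at B3LYP-D3(BJ)/def2-SVP in the gas phase lowers the barrier, counted from the reactant at its lowest located minimum, by 1.4 kcal/mol.

B: And enthalpy?

A: The enthalpy of activation is the enthalpy of the transition state minus that of the reactant, each with its zero-point and thermal energy included. The step has a barrier of 28.9 kcal/mol at ωB97M-V/def2-TZVP//B3LYP-D3(BJ)/def2-SVP in the gas phase, in enthalpy, above the reactant at its lowest located minimum. Beside it, going from electronic energy to enthalpy at B3LYP-D3(BJ)/def2-SVP in the gas phase lowers the barrier, counted from the reactant at its lowest located minimum, by 1.5 kcal/mol.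

B: Next comes free energy. Which value goes with which standard state?

A: The step has a barrier of 29.8 kcal/mol at ωB97M-V/def2-TZVP//B3LYP-D3(BJ)/def2-SVP in the gas phase, in free energy (harmonic, 1 atm), above the reactant at its lowest located minimum. Next to it stands a barrier of 29.8 kcal/mol at ωB97M-V/def2-TZVP//B3LYP-D3(BJ)/def2-SVP in the gas phase, in free energy (harmonic, 1 M), above the reactant at its lowest located minimum.

B: And the treatment of the low modes?

A: Here the step has a barrier of 29.4 kcal/mol at ωB97M-V/def2-TZVP//B3LYP-D3(BJ)/def2-SVP in the gas phase, in free energy (low modes after Grimme, 1 atm), above the reactant at its lowest located minimum. Its partner is a barrier of 29.4 kcal/mol at ωB97M-V/def2-TZVP//B3LYP-D3(BJ)/def2-SVP in the gas phase, in free energy (low modes after Grimme, 1 M), above the reactant at its lowest located minimum. For the geometry's own level, going from electronic energy to free energy (low modes after Grimme, 1 atm) at B3LYP-D3(BJ)/def2-SVP in the gas phase moves the barrier, counted from the reactant at its lowest located minimum, by 1.0 kcal/mol: the two values count as about the same.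

B: Keep the geometries and change the method. What then?

A: Level after level on the same structures (the saddle point and the minima on both sides, from B3LYP-D3(BJ)/def2-SVP), the barrier in electronic energy above the reactant at its lowest located minimum in the gas phase reads 27.8 kcal/mol at B3LYP-D3(BJ)/def2-SVP, 27.7 kcal/mol at B3LYP/6-31G(d), 29.1 kcal/mol at M06-2X/def2-TZVP, 30.1 kcal/mol at ωB97X-D/6-311+G(d,p) and 30.4 kcal/mol at ωB97M-V/def2-TZVP.

B: Set each one against the level of the geometries.

A: Taken singly, with B3LYP-D3(BJ)/def2-SVP as the reference, B3LYP/6-31G(d)//B3LYP-D3(BJ)/def2-SVP moves the barrier, counted from the reactant at its lowest located minimum, by no more than 0.1 kcal/mol, in electronic energy in the gas phase: the two values count as about the same. Next, with B3LYP-D3(BJ)/def2-SVP as the reference, M06-2X/def2-TZVP//B3LYP-D3(BJ)/def2-SVP gives a barrier, counted from the reactant at its lowest located minimum, that is 1.3 kcal/mol higher, in electronic energy in the gas phase. Lastly, with B3LYP-D3(BJ)/def2-SVP as the reference, ωB97X-D/6-311+G(d,p)//B3LYP-D3(BJ)/def2-SVP gives a barrier, counted from the reactant at its lowest located minimum, that is 2.3 kcal/mol higher, in electronic energy in the gas phase.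

B: Where does the step lead?

A: The step has a -4.6 kcal/mol reaction energy at B3LYP-D3(BJ)/def2-SVP in the gas phase, in electronic energy, between the minima at the two ends of the path. It also shows a -4.9 kcal/mol reaction energy at ωB97M-V/def2-TZVP//B3LYP-D3(BJ)/def2-SVP in the gas phase, in electronic energy, between the minima at the two ends of the path.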